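The question asks which bonds change in the step `[CH:6]#[N+:8][NH-:3].O=[N+]([O-])c1ccc([C:5]#[CH:7])cc1>>O=[N+]([O-])c1ccc(-[c:5]2[cH:6][n:8][nH:3][cH:7]2)cc1` and what barrier the calculation assigns to it. As drawn, from left to right, this step is a 1,3-dipolar cycloaddition of a nitrile imine to an alkyne.

In the nitrile imine `[CH:6]#[N+:8][NH-:3]`, only hydrogen sits on the two outer reacting atoms: C6 carries one hydrogen and N3 carries one hydrogen. The central atom, N8, bears no hydrogen and carries the formal positive charge, while N3 carries the formal negative charge. C6 is joined to N8 by a triple bond, and N8 is joined to N3 by a single bond.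

In the alkyne `O=[N+]([O-])c1ccc([C:5]#[CH:7])cc1`, C5 and C7 are joined by a triple bond. C7 carries one hydrogen. C5 carries a benzene ring, and that ring bears a nitro group para to C5.

Two new sigma bonds are needed to join the molecules. C6-C5 forms between the hydrogen-bearing carbon of the nitrile imine and the ring-bearing carbon of the alkyne. N3-C7 forms between the hydrogen-bearing nitrogen and the hydrogen-bearing carbon of the alkyne. C6-N8, triple as drawn, drops to a double bond. C5-C7, also triple as drawn, drops to a double bond. At the saddle point, the reacting atoms form a ring of five atoms.

The product `O=[N+]([O-])c1ccc(-[c:5]2[cH:6][n:8][nH:3][cH:7]2)cc1` has a new ring closed through C5, C6, N8, N3 and C7. In it, C5 bears the nitrophenyl group, C6 and C7 each bear one hydrogen, N3 keeps its hydrogen, and N8 and N3 carry no formal charge.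

Counted from the separated molecules: electronic energies, gas phase, geometries from B3LYP-D3(BJ)/def2-SVP throughout. The barrier of this step: 11.1 kcal/mol at B3LYP/def2-SVP; 5.9 kcal/mol at B3LYP-D3(BJ)/def2-SVP; the move, -5.2 kcal/mol. For that change the class's median is -5.8 kcal/mol over 103 steps computed alike; eight of ten lie between -7.5 kcal/mol and -4.8 kcal/mol; this step lies inside that span. In eight of ten or more of these steps the class's median, added to the barrier at B3LYP/def2-SVP, gave the barrier at B3LYP-D3(BJ)/def2-SVP to within 1.7 kcal/mol: on a next step of the class computed alike allow for that much. On this step itself 11.1 kcal/mol with the median added gives 5.3 kcal/mol, 0.6 kcal/mol from the 5.9 kcal/mol at B3LYP-D3(BJ)/def2-SVP: within that allowance.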